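Start with the bonds that form and break, which the drawing of the step sets out: `[Pd+:5]<-1(<-[CH2:4]=[CH2:3]1)(<-[P:2](C)(C)C)(<-[P:1](C)(C)C)[c:6]1cc(C(N(C)Cc2cc(OC)c(cc2)OC)=O)c(O)cc1O>>[Pd+:5]1(<-[P:2](C)(C)C)(<-[P:1](C)(C)C)<-[c:6]2([CH2:3][CH2:4]1)cc(c(O)cc2O)C(N(C)Cc1ccc(OC)c(c1)OC)=O`

In the drawing C6-C3 forms while Pd5-C3 breaks and Pd5-C6 loosens; C4-C3 drops from a double to a single bond, and Pd5-C4 goes from a dative to a single bond. The step is an insertion of an alkene into a bond between cationic palladium and an aryl carbon. The aryl ring on Pd5 carries hydroxyl groups and an amide, and the amide nitrogen bears a methyl group and a dimethoxybenzyl group. The structures and energies rest on the neural network potential OrbMol v2.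

Now read what sits on the metal. The ligands of Pd5 at the start include two trimethylphosphine ligands. The remaining ligands are the ethene, held side-on through C3 and C4, and the aryl ring, bonded through C6. The whole is a singly charged cation, treated without a counterion. In the end form the former ethene carbons make a chain Pd5-C4-C3-C6, and a ring closes through Pd5, C4, C3 and C6. The amide, the hydroxyl groups and the methoxy groups appear in the same places on their respective rings at both ends of the step.

The drawing leaves some questions open. Which atoms stand across Pd5 from the phosphorus atoms? At the start C6 stands across Pd5 from P1, at the end C4 from P2; rearranged forms were not examined. Where does the alkene lie at the start? The alkene starts in the plane of the other ligands, so no turn from an upright form is in the barrier. What becomes of C6 at the end? C6 stays on Pd5 at the end in a looser hold, drawn as an arrow.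

The shape at the three points comes next, beginning with the carbon pair that joins. C6-C3 is 2.60 Å before the step, 2.06 Å in the transition structure and 1.52 Å after the step. C4-C3 moves from 1.35 Å before the step to 1.41 Å at the transition state and to 1.52 Å after the step. Turn then to the bonds around the metal. Pd5-C6 is 2.06 Å before the step and 2.13 Å at the saddle point. Pd5-C3 goes from 2.39 Å through 2.41 Å at the transition state to 2.70 Å. At the transition state Pd5-C4 is 2.13 Å, after the step 2.06 Å. The phosphorus atoms take part as well. Pd5-P1 stands at 2.32 Å at the saddle point, against 2.41 Å before the step and 2.25 Å after the step. Pd5-P2 runs from 2.29 Å through 2.33 Å at the saddle to 2.43 Å.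

OrbMol v2 aims to copy ωB97M-V/def2-TZVPD; a small network trained at this level on like steps corrected its electronic energies. With the geometry read, the energies of the path remain. Values are gas-phase electronic energy, counted from the starting minimum. The path passes through a saddle point 5.1 kcal/mol above the start. The barrier belongs to one starting conformer. Counted from the start, the final form is 23.9 kcal/mol lower. Just this step of the cycle was calculated.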